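`CS(=O)(=O)[N:3]=[N+:5]=[N-:6].C[C:4]#[C:9]CO`

Look at what sits on the reacting atoms. The azide nitrogens are N3, N5 and N6: N3 carries a methylsulfonyl group, and N6 at the far end carries no substituent. C4 and C9 share a triple bond, with a methyl group on C4 and a hydroxymethyl group on C9. You can write the step like this: `CS(=O)(=O)[N:3]=[N+:5]=[N-:6].C[C:4]#[C:9]CO>>CS(=O)(=O)[n:3]1[n:5][n:6][c:4](C)[c:9]1CO`. As drawn, from left to right, this step is a 1,3-dipolar cycloaddition of an azide to an alkyne. Which bonds must form? N3-C9 forms and N6-C4 forms. The product holds a ring of five atoms.

What would you expect from these structures alone? The forecaster reasoned that the sulfonyl group would pull electron density out of the azide and would make it a better acceptor. The forecaster judged that substituents on both alkyne ends would add some cost at the transition state. The forecaster argued that an alkyne with no activating group would keep the barrier from being low. It expected the sulfonyl activation to place the barrier somewhat below that of an unactivated alkyl azide. The forecaster thought that the reaction would release energy because two new sigma bonds in a ring would replace one alkyne pi bond and the weak cumulated bonding of the azide.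

So how high is the climb? Take the convention: the level is ωB97M-V/def2-TZVP//B3LYP-D3(BJ)/def2-SVP in the gas phase, the energies are given in electronic energy and a barrier is counted from the separated molecules, unless something else is named. The calculation finds a barrier of 15.3 kcal/mol in electronic energy above the separated molecules at ωB97M-V/def2-TZVP//B3LYP-D3(BJ)/def2-SVP in the gas phase. As for the height of that climb, the blind forecast of 24.0 kcal/mol for the barrier in electronic energy above the separated molecules at ωB97M-V/def2-TZVP//B3LYP-D3(BJ)/def2-SVP in the gas phase lies 8.7 kcal/mol over the calculated value.

Now keep the saddle point and change the kind of energy. Bring in zero-point energy and you reach a barrier of 16.9 kcal/mol in electronic energy with zero-point energy above the separated molecules at ωB97M-V/def2-TZVP//B3LYP-D3(BJ)/def2-SVP in the gas phase. Enthalpy brings a barrier of 15.9 kcal/mol in enthalpy above the separated molecules at ωB97M-V/def2-TZVP//B3LYP-D3(BJ)/def2-SVP in the gas phase. And free energy? You land on a barrier of 31.7 kcal/mol in free energy (harmonic, 1 atm) above the separated molecules at ωB97M-V/def2-TZVP//B3LYP-D3(BJ)/def2-SVP in the gas phase. The treatment of low modes after Grimme gives each vibration an entropy between that of a harmonic oscillator and that of a free rotor, the softer the vibration the closer to the rotor, while zero-point energy and enthalpy stay harmonic. That treatment yields a barrier of 31.2 kcal/mol in free energy (low modes after Grimme, 1 atm) above the separated molecules at ωB97M-V/def2-TZVP//B3LYP-D3(BJ)/def2-SVP in the gas phase. Switch the standard state and you get a barrier of 29.8 kcal/mol in free energy (harmonic, 1 M) above the separated molecules at ωB97M-V/def2-TZVP//B3LYP-D3(BJ)/def2-SVP in the gas phase. With Grimme's low modes, the same switch yields a barrier of 29.3 kcal/mol in free energy (low modes after Grimme, 1 M) above the separated molecules at ωB97M-V/def2-TZVP//B3LYP-D3(BJ)/def2-SVP in the gas phase.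

Next, hold the geometries and change the level: the barrier in electronic energy above the separated molecules in the gas phase, always with the saddle point and the minima on both sides as optimised at B3LYP-D3(BJ)/def2-SVP, comes to 6.1 kcal/mol at B3LYP-D3(BJ)/def2-SVP, 12.8 kcal/mol at B3LYP-D3(BJ)/def2-TZVP, 14.4 kcal/mol at ωB97X-D/6-311+G(d,p), 11.4 kcal/mol at ωB97X-D/def2-SVP and 15.3 kcal/mol at ωB97M-V/def2-TZVP. Set against the geometry's own level, in electronic energy in the gas phase, the change from B3LYP-D3(BJ)/def2-SVP to B3LYP-D3(BJ)/def2-TZVP//B3LYP-D3(BJ)/def2-SVP raises the barrier, counted from the separated molecules, by 6.7 kcal/mol. Likewise, in electronic energy in the gas phase, the change from B3LYP-D3(BJ)/def2-SVP to ωB97X-D/def2-SVP//B3LYP-D3(BJ)/def2-SVP raises the barrier, counted from the separated molecules, by 5.3 kcal/mol. The third comparison runs the same way: in electronic energy in the gas phase, the change from B3LYP-D3(BJ)/def2-SVP to ωB97X-D/6-311+G(d,p)//B3LYP-D3(BJ)/def2-SVP raises the barrier, counted from the separated molecules, by 8.3 kcal/mol.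

What does a continuum medium do to the climb? The barrier, counted from the separated molecules, rises by 4.9 kcal/mol on the way from the gas phase into a conductor-like polarizable continuum model of acetonitrile, at B3LYP-D3(BJ)/def2-SVP, in electronic energy. The second model of that solvent says that the barrier, counted from the separated molecules, rises by 3.7 kcal/mol on the way from the gas phase into the SMD (solvation model based on density) continuum model of acetonitrile, at B3LYP-D3(BJ)/def2-SVP, in electronic energy. Then the other solvent: the barrier, counted from the separated molecules, rises by 2.8 kcal/mol on the way from the gas phase into a conductor-like polarizable continuum model of toluene, at B3LYP-D3(BJ)/def2-SVP, in electronic energy. Its second model completes the set: the barrier, counted from the separated molecules, rises by 1.5 kcal/mol on the way from the gas phase into the SMD (solvation model based on density) continuum model of toluene, at B3LYP-D3(BJ)/def2-SVP, in electronic energy.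

Where does the step lead? The step delivers a reaction energy of -58.8 kcal/mol in electronic energy between the minima at the two ends of the path at B3LYP-D3(BJ)/def2-SVP in the gas phase. You also find a reaction energy of -59.7 kcal/mol in electronic energy between the minima at the two ends of the path at ωB97M-V/def2-TZVP//B3LYP-D3(BJ)/def2-SVP in the gas phase. Finally you reach a reaction energy of -67.5 kcal/mol in electronic energy between the separate, relaxed molecules of the two sides at ωB97M-V/def2-TZVP//B3LYP-D3(BJ)/def2-SVP in the gas phase. The blind forecast of -55.0 kcal/mol for the reaction energy in electronic energy between the separate, relaxed molecules of the two sides at ωB97M-V/def2-TZVP//B3LYP-D3(BJ)/def2-SVP in the gas phase lies 12.5 kcal/mol over the calculated value.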